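Look at the reactant, `CO[C:9]1=[C:3](C)[C@@H:4]2[CH:6]=[CH:11][C@H:5]1[C:1](=O)[O:7]2`, and read its substituents. C9 carries the methoxy group, and its double-bond partner C3 carries the methyl group. A bridge made of the carbonyl carbon C1 and the oxygen O7 spans C4 and C5: C5 is bonded to C1, and C4 is bonded to O7. C6 and C11 share the other double bond of the ring.

Now you can read the whole step as drawn: `CO[C:9]1=[C:3](C)[C@@H:4]2[CH:6]=[CH:11][C@H:5]1[C:1](=O)[O:7]2>>O=[C:1]=[O:7].CO[c:9]1[cH:5][cH:11][cH:6][cH:4][c:3]1C`.

As drawn, from left to right, this step is a retro-Diels-Alder loss of carbon dioxide from the bicyclic adduct of a 2-pyrone and an alkyne.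

Which bonds must go? C5-C1 breaks and C4-O7 breaks. C1 and O7 leave as carbon dioxide, while C3, C4, C5, C6, C9 and C11 remain as the ring of the product.

What might you expect from these structures alone? The forecaster reasoned that the new aromatic ring and the departing carbon dioxide would ease the barrier. It thought the methoxy group on C9 might slightly help the forming ring. The forecaster judged that the lost sigma bonds should count for less than the new ring and the extra carbon-oxygen pi bond and the opening of the cage. It expected the whole step to run downhill.

How high is the climb? Fix the convention before any number: unless something else is named, an energy here is an electronic energy at ωB97M-V/def2-TZVP on geometries from B3LYP-D3(BJ)/def2-SVP in the gas phase, and a barrier is counted from the reactant at its lowest located minimum. For this saddle point the calculation finds a barrier in electronic energy above the reactant at its lowest located minimum at ωB97M-V/def2-TZVP//B3LYP-D3(BJ)/def2-SVP in the gas phase that comes to 15.0 kcal/mol.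

The blind forecast of 27.0 kcal/mol for the barrier in electronic energy above the reactant at its lowest located minimum at ωB97M-V/def2-TZVP//B3LYP-D3(BJ)/def2-SVP in the gas phase lies 12.0 kcal/mol over the calculated value.

What happens when you change the kind of energy? The next entry is a barrier in electronic energy with zero-point energy above the reactant at its lowest located minimum at ωB97M-V/def2-TZVP//B3LYP-D3(BJ)/def2-SVP in the gas phase that comes to 13.6 kcal/mol. Then you meet a barrier in enthalpy above the reactant at its lowest located minimum at ωB97M-V/def2-TZVP//B3LYP-D3(BJ)/def2-SVP in the gas phase that comes to 13.7 kcal/mol.

And what is the free energy of activation? It is the height of the saddle point that enters the rate of a step.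

Here the calculation has a barrier in free energy (harmonic, 1 atm) above the reactant at its lowest located minimum at ωB97M-V/def2-TZVP//B3LYP-D3(BJ)/def2-SVP in the gas phase that comes to 13.7 kcal/mol. Treat the low modes differently and you read a barrier in free energy (low modes after Grimme, 1 atm) above the reactant at its lowest located minimum at ωB97M-V/def2-TZVP//B3LYP-D3(BJ)/def2-SVP in the gas phase that comes to 13.7 kcal/mol. Now switch the standard state, and the harmonic treatment yields a barrier in free energy (harmonic, 1 M) above the reactant at its lowest located minimum at ωB97M-V/def2-TZVP//B3LYP-D3(BJ)/def2-SVP in the gas phase that comes to 13.7 kcal/mol. With both changes in place, the entry is a barrier in free energy (low modes after Grimme, 1 M) above the reactant at its lowest located minimum at ωB97M-V/def2-TZVP//B3LYP-D3(BJ)/def2-SVP in the gas phase that comes to 13.7 kcal/mol.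

Where does the count start? The minimum at the reactant end of the path is a starting point of its own. From there you have a barrier in electronic energy above the minimum at the reactant end of the path at ωB97M-V/def2-TZVP//B3LYP-D3(BJ)/def2-SVP in the gas phase that comes to 15.0 kcal/mol.

Where does the step lead?

The path shows a reaction energy in electronic energy between the minima at the two ends of the path at ωB97M-V/def2-TZVP//B3LYP-D3(BJ)/def2-SVP in the gas phase that comes to -50.2 kcal/mol.

The calculation also holds a reaction energy in electronic energy between the minima at the two ends of the path at B3LYP-D3(BJ)/def2-SVP in the gas phase that comes to -55.8 kcal/mol.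

The step has a reaction energy in electronic energy between the separate, relaxed molecules of the two sides at ωB97M-V/def2-TZVP//B3LYP-D3(BJ)/def2-SVP in the gas phase that comes to -46.4 kcal/mol.

The blind forecast of -55.0 kcal/mol for the reaction energy in electronic energy between the separate, relaxed molecules of the two sides at ωB97M-V/def2-TZVP//B3LYP-D3(BJ)/def2-SVP in the gas phase lies 8.6 kcal/mol under the calculated value.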